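What does this step do to its atoms, and what barrier does it have in each of two calculations?

Start from the drawing: `C[C:6]([CH3:5])=[CH:4]/[CH:3]=[N:2]/c1cc(F)cc(F)c1>>C[C:6](=[CH2:5])/[CH:4]=[CH:3]\[NH:2]c1cc(F)cc(F)c1`. On the left, C6 carries two methyl groups, one of them C5 with H5 among its hydrogens, and a double bond to C4. C4 bears one hydrogen and is joined to C3, which bears one hydrogen and a double bond to N2. N2 carries no hydrogen; its substituent is a phenyl ring with a fluorine on each of its two meta positions.

The step drawn here, read from left to right, is a [1,5] sigmatropic shift of hydrogen from a methyl group, cis to the imine carbon and facing the lone pair of nitrogen, to the nitrogen of a 1-azadiene, giving a dienamine.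

The transfer takes H5 from C5 to N2: H5-C5 breaks and H5-N2 forms. C5-C6 rises to a double bond and C4-C3 rises to a double bond; C6-C4 drops to a single bond and C3-N2 drops to a single bond. In the product, `[CH2:5]=[C:6](C)/[CH:4]=[CH:3]\[NH:2]c1cc(F)cc(F)c1`, C5 is a methylene end on C6, and N2 bears the former H5, C3 and the aryl ring.

Barriers from the reactant at its lowest located minimum, in electronic energy, in the gas phase, on geometries optimised at B3LYP-D3(BJ)/def2-SVP. The barrier of this step: 28.3 kcal/mol at M06-2X/def2-TZVP; 29.0 kcal/mol at ωB97M-V/def2-TZVP; the move, +0.7 kcal/mol. Computed alike, 193 steps of its class show a median move of +0.5 kcal/mol; the middle eight tenths reach from +0.2 kcal/mol to +0.8 kcal/mol: this step lies inside that span. The barrier at ωB97M-V/def2-TZVP of a next step computed alike is estimated by its barrier at M06-2X/def2-TZVP with the class's median added, give or take 0.3 kcal/mol: in eight of ten cases or more a counted step stayed within the allowance. With nothing added this step's barriers at M06-2X/def2-TZVP and at ωB97M-V/def2-TZVP lie 0.7 kcal/mol apart; after the median is added the sum, 28.8 kcal/mol, stands 0.2 kcal/mol away, within the allowance. This step belongs to the 193 steps counted.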